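`C[Si:3](C)(C)[N:6](c1cccc(C#N)c1)[CH:1]=[O:7]`

Which bonds are made and broken among Si3, N6, C1 and O7 in `C[Si:3](C)(C)[N:6](c1cccc(C#N)c1)[CH:1]=[O:7]>>C[Si:3](C)(C)[O:7]/[CH:1]=[N:6]/c1cccc(C#N)c1`?

The step drawn here, read from left to right, is a 1,3-shift of a silyl group from nitrogen to oxygen.

Si3-O7 forms and Si3-N6 breaks. Between the same atoms, N6-C1 rises to a double bond and C1-O7 drops to a single bond.

What does the reactant hold at these atoms? It is a formamide. C1 bears one hydrogen, a double bond to O7 and a single bond to N6. N6 has three neighbours, C1, Si3 and a carbon of a benzene ring, and it bears no hydrogen. Si3 bears three methyl groups, and its remaining bond joins it to N6.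

What else does the ring carry? The benzene ring has six carbons. It carries a cyano group at the meta position, with one ring carbon between the carbon that bears the cyano group and the carbon bonded to N6. The ring and the triple bond of the cyano group stand unchanged in both structures. Both structures are neutral, with no formal charge on any atom.

What is new in the product? Si3 now bears O7 in place of N6, beside its three methyl groups. O7 has two neighbours, Si3 and C1. C1 has its hydrogen, a double bond to N6 and a single bond to O7. N6 has two neighbours, C1 and the benzene ring, and the drawing sets O7 and the benzene ring on opposite sides of the N6-C1 double bond.

B3LYP-D3(BJ)/def2-SVP, gas phase, for energies, geometries and harmonic frequencies alike; in this class one molecule passes through the saddle point, and both barriers count from the reactant at its lowest located minimum.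

The energy that vibrations keep at absolute zero, the zero-point energy, differs between starting point and saddle point: that difference is added.

This reaction's barrier: 20.0 kcal/mol in electronic energy, 19.7 kcal/mol with zero-point energy; the correction is -0.3 kcal/mol.

In the 104 reactions counted for this class the median correction is -0.5 kcal/mol, four in five from -0.8 kcal/mol to -0.3 kcal/mol.

Among these reactions a correction of -0.5 kcal/mol brought the electronic barrier to the one with zero-point energy, within a margin of 0.3 kcal/mol, in at least four cases in five.

For this reaction the median correction gives 19.5 kcal/mol, the computed barrier 19.7 kcal/mol: a gap of 0.2 kcal/mol, inside the margin.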